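The structures of the step, as drawn, are `C/[C:3](=[CH:2]/[C:8](c1ccco1)=[O:9])[O:4][CH:6]=O>>C[C:3](/[CH:2]=[C:8](/c1ccco1)[O:9][CH:6]=O)=[O:4]`. In the reactant, C3 carries a methyl group and the oxygen O4, and O4 in turn carries the formyl group, whose carbon is C6. C3 is joined by a double bond to C2, which bears one hydrogen and is linked to C8. C8 is a ketone carbon: it holds the carbonyl oxygen O9 and a furan ring, a five-membered ring with one oxygen atom. Read along the backbone, the chain runs O4, C3, C2, C8, O9: five atoms with an oxygen at each end. The double bond as drawn places O4 and C8 on the same side of C2-C3. The formyl group thus stands on one terminal oxygen, and the other terminal oxygen, O9, belongs to a carbonyl group of the same molecule. The two ends differ in their neighbours: C3 bears the methyl group, C8 the furan ring. In the product, C6 stands on O9, C3 is the carbonyl carbon of an acetyl group, and C8 carries the furan ring and the formyloxy group. What has to happen can be read from the two drawings. O9-C6 forms and O4-C6 breaks, so the formyl group passes from one oxygen of the chain to the other. The double bonds of the chain shift with it: C2-C3 drops to a single bond, C8-C2 rises to a double bond, O9-C8 drops to a single bond, and C3-O4 rises to a double bond. No hydrogen moves, the methyl group and the furan ring keep their bonds, and nothing leaves: reactant and product are isomers. What remains is the height of the barrier of this transfer. Each number in a solvent rests on single points at the gas-phase geometries, in electronic energy at B3LYP-D3(BJ)/def2-SVP, and is set against the gas phase; the barrier is counted from the minimum at the reactant end of the path; up to 0.5 kcal/mol counts as about the same. For the transfer of the formyl group, the calculation gives a barrier of 10.8 kcal/mol in the gas phase. For acetonitrile, the conductor-like model lowers the barrier by 0.1 kcal/mol; SMD lowers it by 0.5 kcal/mol: both count as about the same as in the gas phase. For toluene, the conductor-like model lowers the barrier by 0.1 kcal/mol; SMD lowers it by 0.5 kcal/mol: both count as about the same as in the gas phase. Between the two solvents in the conductor-like model the barrier differs by 0.0 kcal/mol, which counts as about the same. Charges are IAO charges. The labelled atoms are the oxygens O4 and O9, the chain carbons C2, C3 and C8, and the formyl carbon C6; at them O9-C6 forms, O4-C6 breaks, and the bonds C2-C3, C8-C2, O9-C8 and C3-O4 change between single and double. Signs aside, the labelled atoms bear about as much charge at the transition state as at the reactant end of the path. Take 100 steps computed alike whose labelled atoms bear about as much charge, signs aside, at the transition state: acetonitrile in the conductor-like model lowers the barrier in 51 of them, leaves it about the same in 33 and raises it in 16; this step is among the 33 with about the same barrier; in SMD acetonitrile leaves this step's barrier about the same.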